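What could the forecaster see, and what not? It had the two drawn molecules, the list of bonds that change, the method and the question. It had no length, no energy and no bond order from any optimised structure.

The drawings come first. The reaction is `C/[CH:4]=[CH:2]/[CH:8]=[CH:7]/Cl.FC(F)(F)[CH:1]=[O:5]>>C[C@H:4]1[CH:2]=[CH:8][C@@H:7](Cl)[O:5][C@@H:1]1C(F)(F)F`, and partner A is `C/[CH:4]=[CH:2]/[CH:8]=[CH:7]/Cl`, which bears C2, C4, C7 and C8, and partner B is `[O:5]=[CH:1]C(F)(F)F`, which bears C1 and O5. C4 bears a methyl group and C7 bears the chlorine. C1 bears the trifluoromethyl group and is doubly bonded to O5. Two new bonds are needed, C4-C1 and C7-O5, and with them a six-membered ring closes in the product. Inside the four-carbon chain, C2-C8 rises to a double bond. C4-C2 drops to a single bond, and so does C8-C7. C1-O5 drops to a single bond as well.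

From this much the forecaster reasoned toward its guesses. It reasoned that the trifluoromethyl group should make C1 a strongly electrophilic centre. The forecaster argued that the chlorine would feed electron density through the chain toward C4, and, probably mistakenly, that the methyl group would add some more there (a methyl group on C4 tends to push density toward C2 and C7 instead). It therefore expected C4 to reach for C1 and guessed a short carbon-carbon distance at the saddle point. The carbon-oxygen contact was expected to stay clearly longer. For the barrier, the forecaster thought that an aldehyde activated in this way should react with a moderate climb. For the position of the saddle point along the path, the guess was central.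

What has to be known before anything else? The geometry of the saddle point. Its reacting atoms form a ring of six atoms, in the exo arrangement. In that optimised structure one finds C4-C1 measuring 2.08 Å at the transition state. On this carbon-carbon distance, the forecast of 2.05 Å for C4-C1 is 0.03 Å shorter than the calculated value and counts as a hit. The second contact of the same structure is C7-O5 measuring 2.06 Å. The forecast of 2.45 Å for C7-O5 is 0.39 Å longer than the calculated value.

A distance alone does not tell how much bonding there is. For that a definition is needed: bond orders are Wiberg bond orders in the IAO basis and charges are IAO charges, at B3LYP-D3(BJ)/def2-SVP. With it, the calculation finds that C4-C1 stands at 45% of its change in bond order at the transition state, and that C7-O5 stands at 30% of its change in bond order. Over both, the two forming bonds have made 38% of their change in bond order on average. Where does that place the saddle point along the path? The blind forecast that the transition state would be central does not hold: the saddle point is early.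

Does charge pass between the two molecules on the way? Here partner A has given up 0.28 e of charge at the transition state.

How high is the climb? A convention must be fixed before any energy is named: unless something else is named, an energy here is an electronic energy at PBE0-D3(BJ)/def2-TZVP on geometries from B3LYP-D3(BJ)/def2-SVP in the gas phase, and a barrier is counted from the separated molecules. The geometry's own method yields a barrier in electronic energy above the separated molecules at B3LYP-D3(BJ)/def2-SVP in the gas phase that comes to 12.8 kcal/mol. What does that climb consist of? Bending the molecules into their saddle-point shapes costs an electronic distortion energy of partner A of 25.0 kcal/mol at B3LYP-D3(BJ)/def2-SVP in the gas phase and an electronic distortion energy of partner B of 16.1 kcal/mol at B3LYP-D3(BJ)/def2-SVP in the gas phase. Against this stands an electronic interaction energy of -28.4 kcal/mol between the two distorted partners at the transition state at B3LYP-D3(BJ)/def2-SVP in the gas phase. The single-point refinement then returns a barrier in electronic energy above the separated molecules at PBE0-D3(BJ)/def2-TZVP//B3LYP-D3(BJ)/def2-SVP in the gas phase that comes to 15.5 kcal/mol. As to that height, the blind forecast of 22.0 kcal/mol for the barrier in electronic energy above the separated molecules at PBE0-D3(BJ)/def2-TZVP//B3LYP-D3(BJ)/def2-SVP in the gas phase lies 6.5 kcal/mol over the calculated value.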